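What can I read off this step from its structures, before any number comes in?

Start with the groups at the reacting atoms in the step as drawn: `C[C:1]#[N+:2][O-:3].CC(C)N(C)[C:7]#[N:8]>>CC(C)N(C)[c:7]1[o:3][n:2][c:1](C)[n:8]1`. In the nitrile oxide, a methyl group sits on C1, and the chain runs from C1 through N2 to the terminal O3. In the nitrile, C7 carries an amine nitrogen, and that nitrogen bears a methyl group and an isopropyl group. N8 is the terminal atom of the nitrile, with C7 as its one neighbour.

As drawn, from left to right, this step is a 1,3-dipolar cycloaddition of a nitrile oxide to a nitrile.

The left side holds two molecules. One is acetonitrile oxide, drawn with a triple bond C1-N2, a formal positive charge on N2 and a formal negative charge on O3. The other is a cyanamide, whose cyano group is the triple bond N8-C7 on the amine nitrogen.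

The right side is one neutral molecule, with a five-membered ring of two carbons, two nitrogens and one oxygen. Read round the ring, the atoms run O3, N2, C1, N8, C7. Two bonds are new: C1-N8 forms, and O3-C7 forms. No bond is gone outright: C1-N2 and N8-C7, triple on the left, stand as ring bonds on the right. The formal charges on N2 and O3 are gone.

All energies are electronic energies in the gas phase; a reaction energy is the difference between the separate, relaxed molecules of the two sides; the geometries come from B3LYP-D3(BJ)/def2-SVP and stay the same at both levels. At B3LYP/def2-SVP this step's reaction energy is -59.1 kcal/mol; at B3LYP-D3(BJ)/def2-SVP it is -63.5 kcal/mol: the reaction energy shifts by -4.4 kcal/mol. Over 66 counted steps of this class, the median shift is -4.4 kcal/mol and eight of ten fall between -5.0 kcal/mol and -3.7 kcal/mol; this step is among those counted and lies inside that span. Given a further step of the class, take 4.4 kcal/mol off the value at B3LYP/def2-SVP, and the result estimates that step's reaction energy at B3LYP-D3(BJ)/def2-SVP, with a margin of 0.7 kcal/mol, that span's farthest reach from its median; such a margin covers the move from one level to the other and says nothing of the error left at the second. Worked on this step, -59.1 kcal/mol less 4.4 kcal/mol makes -63.5 kcal/mol: the value at B3LYP-D3(BJ)/def2-SVP, to the tenth.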